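I look at the drawing first: `Fc1c(c(c(F)c(F)c1NS(=O)(=O)/[CH:5]=[CH:8]/c1c(c(F)c(c(c1F)F)F)F)F)F.C1[CH:1]=[CH:7][CH:2]=[CH:3]1>>c1(F)c(c(NS([C@H:5]2[C@H:8](c3c(c(F)c(F)c(c3F)F)F)[C@@H:1]3C[C@H:3]2[CH:2]=[CH:7]3)(=O)=O)c(c(c1F)F)F)F`. The reaction is a Diels-Alder reaction. On the alkene, C5 carries the sulfonyl group, whose nitrogen bears a pentafluorophenyl ring, and C8 carries a second pentafluorophenyl ring. In the cyclopentadiene, C1-C7 and C2-C3 are drawn double, C7-C2 is drawn single, and a methylene carbon joins C1 to C3. In the product, C8-C1 and C5-C3 are the two new bonds. C5-C8, C1-C7 and C2-C3 each drop to a single bond, and C7-C2 rises to a double bond.

The forecaster had the drawings, the bonds that change, the method and the questions, and no number. The forecaster reasoned that the ring held the diene in a reactive shape and that little distortion would be needed. The forecaster argued that the sulfonyl group and the pentafluorophenyl ring would both lower the alkene's acceptor orbital. The forecaster thought that a disubstituted alkene would pay some penalty next to a terminal one. It also expected favourable contact between the fluorinated rings and the diene in the gas phase. The forecaster concluded that the barrier should be lower than for simple alkenes with one activating group.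

The forecaster then reasoned that the two groups on the alkene would pull in partly opposite directions. It reasoned that the sulfonyl group would make C8 the electrophilic end and would place developing negative charge on C5. The forecaster judged the pentafluorophenyl ring to be the weaker acceptor, especially if twisted. The forecaster expected C8-C1 to be the shorter of the two new bonds at the transition state and C5-C3 the longer, with the large sulfonyl group at C5 keeping C3 at a distance.

Now for the height of the climb: counting starts at the separate molecules, with gas-phase electronic energy. The origin of both geometries and energies is OrbMol v2, a neural network potential. The potential aims to copy ωB97M-V with def2-TZVPD. Geometries and energies both include a correction from a small network taught on similar steps at the potential's target DFT level. The computation finds a 10.5 kcal/mol barrier for this step. The blind forecast of 11.0 kcal/mol for the barrier ended up 0.5 kcal/mol too high. Over the whole reaction the balance is a -32.4 kcal/mol reaction energy, between the isolated, relaxed molecules of both sides. The barrier is that of one starting conformer.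

Next come the bonds themselves, and a word on terms: GFN2-xTB supplied both the charges and the Wiberg bond orders. For the two new bonds, the saddle point has C8-C1 with a bond order of 0.28 at the saddle point and C5-C3 with a bond order of 0.34. Among the bonds drawn double in the reactants, it shows C5-C8 with a bond order of 1.46, C1-C7 with a bond order of 1.48 and C2-C3 with a bond order of 1.44. The bond drawn single in the diene comes in as C7-C2 with a bond order of 1.40.

Then the distances, which a chemist can picture most easily. The product has C8-C1 of length 1.58 Å at the path's end and C5-C3 measuring 1.56 Å at the path's end. The optimised saddle point shows C8-C1 of length 2.24 Å. The forecast of 2.14 Å for C8-C1 lay 0.10 Å too short. The other new bond appears there as C5-C3 measuring 2.19 Å at the transition state. The guess of 2.30 Å for C5-C3 proved 0.11 Å too long. The sulfonyl group on the alkene lies under the diene (endo), and the other approach is not told here.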